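We begin at the board with the bonds that form and break, and we draw the whole step in front of us: `N#Cc1cc(=O)oc2cc(OCc3ccc[c:3]([Br:1])c3)ccc12.[Cu:4]<-1(<-[n]2ccc(cc2-c2cc(cc[n]12)C(C)(C)C)C(C)(C)C)[N:2]1CCCC1=O>>[Cu:4]<-1([Br:1])([c:3]2cccc(COc3ccc4c(C#N)cc(=O)oc4c3)c2)(<-[n]2c(-c3cc(cc[n]13)C(C)(C)C)cc(cc2)C(C)(C)C)[N:2]1C(=O)CCC1`. As the drawing has it, Cu4-C3 and Cu4-Br1 form while C3-Br1 breaks. The change drawn is an oxidative addition of an aryl halide to a neutral copper complex. An arrow in the drawing is a bond whose two electrons come from the ligand. The neural network potential OrbMol v2 provided both energies and geometries. At the start Cu4 carries di-tert-butylbipyridine and a deprotonated pyrrolidinone. We read the metal side first. Each pyridine ring carries a tert-butyl group, and the rings join carbon to carbon. N2 sits in a five-membered lactam ring, bonded to the carbonyl carbon and to a methylene carbon. Then we read the organic partner. C3 is a ring carbon of a benzene ring, and that ring also carries a methylene group. The methylene joins through an ether oxygen to a coumarin core, a benzene ring fused to a six-membered lactone ring, and the lactone ring holds a nitrile. The end drawing keeps N2 and the pyridine nitrogens on Cu4, and the coumarin and its nitrile stay as they were.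

What does the drawing leave open? Do the partners begin as separate molecules, or do we treat them as one unit? The two molecules lie together as one complex at the start. The aryl halide is not yet bound to Cu4 at the start, and its approach is part of the climb. Which spin state do we assign along the path? All three points were computed with paired spins, as a singlet.

Now we walk the shape through the three points. How far has the breaking bond travelled at the top of the path? C3-Br1 is 1.90 Å in the first minimum, 2.24 Å at the saddle point and 2.89 Å in the second minimum. And what are the metal contacts doing meanwhile? Cu4-C3 is 2.04 Å at the saddle point and 1.89 Å in the second minimum. Cu4-Br1 passes from 2.36 Å in the transition structure to 2.29 Å in the second minimum. Does the lactam nitrogen stay put on the metal, or does its contact change too? Cu4-N2 goes from 1.99 Å at the saddle point to 1.90 Å in the second minimum. What happens to the angles at Cu4? At the saddle point the angle C3-Cu4-Br1 is 61°, in the second minimum 87°, and the angle N2-Cu4-C3 moves from 97° at the saddle point to 83° in the second minimum.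

With the geometry on the board, we turn to the energies. OrbMol v2 approximates ωB97M-V/def2-TZVPD; a small network trained at that level on like steps corrected the electronic energies. Zero-point energy is left out of the electronic energies. The measure is gas-phase electronic energy, from the starting minimum. We write a 29.1 kcal/mol barrier at the top of the path. The barrier starts from a single conformer and arrangement of the partners, and a lower one is not ruled out. The step ends 22.8 kcal/mol above its start. Beside the second minimum we write a barrier of 6.3 kcal/mol for the way back. The earlier and later steps of the cycle were left out. One nitrogen of the chelating ligand is held only loosely by copper once this step has ended.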